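I start at the reactant end, with the structures as drawn. The reaction is `[H]/N=[C:6]([C:8](C)=O)\[C:4](N)=[CH:2]/C>>C[C:8](=O)[CH:2](C)[C:4](N)=[C:6]=N`.

I read the left side. C6 carries three things: a nitrogen bearing one hydrogen, joined by a double bond; the carbonyl carbon C8; and C4. C8 belongs to an acetyl group, so it holds one oxygen and one methyl group. C4 carries an amino group and a double bond to C2. C2 holds one hydrogen and one methyl group. That is the whole left side, and I commit to it.

Now the right side. C8 still holds its oxygen and its methyl group, and its other neighbour is now C2. C2 has four single bonds, to C8, C4, its methyl group and its hydrogen. C4 keeps its amino group. C6 has two double bonds, one to C4 and one to nitrogen.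

I can now write the change bond by bond. C8-C2 forms. C6-C8 breaks. C6-C4 rises to a double bond. C4-C2 drops to a single bond. The acetyl group has moved from C6 to C2, and C4 stands between those two atoms. The reacting atoms C8, C6, C4 and C2 form a ring of four atoms at the transition state.

I fix my terms now. Barriers are counted from the minimum at the reactant end of the path; unless something else is named they are given in electronic energy, in the gas phase, at B3LYP-D3(BJ)/def2-SVP. The bond orders are of Wiberg's kind, in the IAO basis and the charges are IAO charges.

Two of these bonds I watch along the path: C8-C2 and C6-C8. I read both distances near the start of the stretch. At 2% of the stretch of the path in which the bonds change the electronic energy at B3LYP-D3(BJ)/def2-SVP in the gas phase is 23.2 kcal/mol above the minimum at the reactant end of the path, with C8-C2 at 2.51 Å (bond order 0.06), C6-C8 at 1.53 Å (0.91).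

Now the top of the climb. Where does the transition state lie? The transition state lies at 56% of the stretch of the path in which the bonds change. How high is it? The calculation gives a barrier of 62.0 kcal/mol in electronic energy above the minimum at the reactant end of the path at B3LYP-D3(BJ)/def2-SVP in the gas phase. Beside it stands a barrier of 64.9 kcal/mol in electronic energy above the minimum at the reactant end of the path at ωB97M-V/def2-TZVP//B3LYP-D3(BJ)/def2-SVP in the gas phase. The path has a single stage.

The two bonds I am watching share the atom C8. Do C8-C2 and C6-C8 change together or one after the other? Along the path C6-C8 lags behind C8-C2. C8-C2 reaches half of its change at 45% of the stretch of the path in which the bonds change, and C6-C8 reaches half of its change at 67% of that stretch. Which of the two has come further at the transition state? At the transition state, C8-C2 is further along than C6-C8. And how far have both come there? The two forming and breaking bonds have made 50% of their change in bond order at the transition state, on average: by that measure (under 40% early, over 60% late) it is central; where it lies on the way, in per cent of the stretch, is another measure.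

Then I return to C6-C8 and C8-C2. At 75% of the stretch of the path in which the bonds change the electronic energy at B3LYP-D3(BJ)/def2-SVP in the gas phase is 52.2 kcal/mol above the minimum at the reactant end of the path, with C8-C2 at 1.60 Å (bond order 0.87), C6-C8 at 1.94 Å (0.32). At 75% of that stretch the path is not yet at its end: the energy there lies 37.1 kcal/mol above the minimum at the product end of the path. Next comes a reaction energy in electronic energy between the minima at the two ends of the path at B3LYP-D3(BJ)/def2-SVP in the gas phase that comes to 15.1 kcal/mol.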